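On seeing the structures, the forecaster thought of a methyl group handed from one carbon to another, coupled to a proton handed between two oxygens. The forecaster judged that the methyl shift should be the costly part of the step. It reasoned that the migrating carbon would have to be partly bonded to both its old and its new partner at once. It argued that a methyl group should migrate poorly when set beside a hydride, so the barrier was expected to exceed what a proton transfer alone would cost. The forecaster thought that the accompanying proton shift would help by building carbonyl character at the carbon that gives up the methyl, but that it could not remove the cost of the bridged carbon. For the geometry, the forecaster pictured the methyl carbon roughly equidistant between its two partners, and it expected the proton to sit largely on the accepting oxygen. The forecaster inferred that a step expected to release a small amount of energy, with a symmetric bridging requirement, should have a central transition state.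

The structures themselves can be read as follows. In the reactant `CC(N)[C:4](C[CH:3]=[O:6])([OH:9])[CH3:8]`, C4 carries the methyl carbon C8 and the hydroxyl oxygen O9 with its hydrogen H9, and a methylene group joins C4 to the aldehyde carbon C3, which is double-bonded to O6. In the product `CC(N)[C:4](C[CH:3]([OH:6])[CH3:8])=[O:9]`, C8 sits on C3 and the former H9 on O6. Between these two pictures C3-C8 forms, O6-H9 forms, C8-C4 breaks and O9-H9 breaks; C4-O9 rises to a double bond and C3-O6 drops to a single bond. The reacting atoms C4, C8, C3, O6, H9 and O9 close a ring of six at the saddle point.

The geometry of that ring comes next: the calculation gives lengths of 2.14 Å for C3-C8 and 1.44 Å for O6-H9 and 2.29 Å for C8-C4 and 1.08 Å for O9-H9 at the transition state. For the electronic description, charges are IAO charges and bond orders are Wiberg bond orders in the IAO basis, at B3LYP-D3(BJ)/def2-SVP on the data set's geometries. On the two bonds to the methyl carbon: C8-C4 has made 67% of its change in bond order at the transition state, and C3-C8 has made 43% of its change in bond order. On the two bonds to the hydrogen: O9-H9 has made 30% of its change in bond order, and O6-H9 has made 29% of its change in bond order. Over the whole set, on average the four forming and breaking bonds stand at 42% of their change in bond order, and the calculation gives a synchronicity of 0.80 at the transition state. The migrating group appears as C8 with a charge of -0.56 e at the transition state, between C4 with a charge of 0.34 e and C3 with a charge of 0.21 e.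

The question of height remains. For the energies, the level is B3LYP-D3/TZVP in the gas phase and the energies are given in electronic energy, unless something else is named; a barrier is counted from the reactant as the data set optimised it on its own. The saddle point and the energies, at B3LYP-D3/TZVP, come from the RGD1 data set, which assigned the saddle point to this reaction with a trained classifier and reports no path followed from it at a DFT level; ours, on the data set's geometries, are the bond orders and charges, at B3LYP-D3(BJ)/def2-SVP. The calculation gives a barrier of 66.9 kcal/mol in electronic energy at B3LYP-D3/TZVP in the gas phase (above the reactant as the data set optimised it on its own). Between the two sides it gives a reaction energy of -1.7 kcal/mol in electronic energy at B3LYP-D3/TZVP in the gas phase (between the molecules of the two sides, each as the data set optimised it on its own). For the back reaction it gives a reverse barrier in electronic energy at B3LYP-D3/TZVP in the gas phase (above the product as the data set optimised it on its own) that comes to 68.6 kcal/mol.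

The verdicts can now be taken item by item. On the barrier: the blind forecast of 52.0 kcal/mol for the barrier in electronic energy at B3LYP-D3/TZVP in the gas phase (above the reactant as the data set optimised it on its own) came out 14.9 kcal/mol too low. On the new carbon-carbon bond: the blind forecast of 2.05 Å for C3-C8 at the transition state came out 0.09 Å too short, which counts as a hit. On the new bond to hydrogen: the forecast of 1.12 Å for O6-H9 came out 0.32 Å too short. On the position of the saddle point: the blind forecast that the transition state would be central holds: the saddle point is central.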